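What can be read off the drawing before any energy is asked for? The diene `[CH2:5]=[CH:4]/[CH:3]=[CH:1]/F` carries a fluorine on C1 and has an unsubstituted methylene end at C5. The partner `CC(=O)/[CH:6]=[CH:7]/C(F)(F)F` carries an acetyl group on C6 and a trifluoromethyl group on C7. Two bonds form, C1-C6 and C5-C7, and a six-membered carbon ring results. Within it C3-C4 rises to a double bond, while C1-C3, C4-C5 and C6-C7 drop to single bonds. The product `CC(=O)[C@@H]1[C@H](F)C=CC[C@H]1C(F)(F)F` has the acetyl group, the fluorine and the trifluoromethyl group on three neighbouring ring carbons. At the saddle point the reacting atoms form a ring of six, in the endo shape, with the acetyl carbonyl group s-cis to the C6-C7 double bond.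

How high would a reader set the climb from this alone? The forecaster reasoned that the acetyl and trifluoromethyl groups both pull electron density from the C6-C7 alkene and should make it a good partner for a diene. The forecaster thought that the fluorine gives and takes in roughly equal measure, so that the diene should behave like an unsubstituted one. The forecaster judged that the trifluoromethyl group would weigh on the new bond at C7, and it reasoned that the barrier should sit in the middle of the range usual for such pairs. For the reaction energy the forecaster argued that two pi bonds would be traded for two sigma bonds in a relaxed ring. The forecaster expected three neighbouring substituents to take something back from that release.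

A barrier is a difference, and its two ends have to be named: barriers are counted from the separated molecules; unless something else is named they are given in electronic energy, in the gas phase, at ωB97M-V/def2-TZVP//B3LYP-D3(BJ)/def2-SVP. With that fixed, the saddle point stands at a barrier of 12.5 kcal/mol in electronic energy above the separated molecules at ωB97M-V/def2-TZVP//B3LYP-D3(BJ)/def2-SVP in the gas phase. On the height of the climb: the blind forecast of 17.5 kcal/mol for the barrier in electronic energy above the separated molecules at ωB97M-V/def2-TZVP//B3LYP-D3(BJ)/def2-SVP in the gas phase lies 5.0 kcal/mol over the calculated value. What does the whole step give back? The calculation finds a reaction energy in electronic energy between the separate, relaxed molecules of the two sides at ωB97M-V/def2-TZVP//B3LYP-D3(BJ)/def2-SVP in the gas phase that comes to -49.0 kcal/mol. The blind forecast of -36.0 kcal/mol for the reaction energy in electronic energy between the separate, relaxed molecules of the two sides at ωB97M-V/def2-TZVP//B3LYP-D3(BJ)/def2-SVP in the gas phase lies 13.0 kcal/mol over the calculated value.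

From where else can the same saddle point be counted? The two partners form a complex on the way, and from there the computed value is a barrier of 15.4 kcal/mol in electronic energy above the complex of the two partners at ωB97M-V/def2-TZVP//B3LYP-D3(BJ)/def2-SVP in the gas phase. At the geometry's own level, counted from the complex of the two partners the barrier in electronic energy at B3LYP-D3(BJ)/def2-SVP in the gas phase is 5.6 kcal/mol higher than counted from the separated molecules. The depth of the complex is no sharp number here: in a double-zeta basis close partners borrow each other's basis functions, and that lowers both the complex and the transition state by a few kcal/mol against the separated molecules.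

What do other levels make of the same geometries? Set side by side, the barrier in electronic energy above the separated molecules in the gas phase, always with the saddle point and the minima on both sides as optimised at B3LYP-D3(BJ)/def2-SVP, comes to 4.5 kcal/mol at B3LYP-D3(BJ)/def2-SVP, 6.5 kcal/mol at M06-2X/6-31G(d), 12.3 kcal/mol at ωB97X-D/6-311+G(d,p) and 12.5 kcal/mol at ωB97M-V/def2-TZVP. Against the geometry's own level, going from B3LYP-D3(BJ)/def2-SVP to M06-2X/6-31G(d)//B3LYP-D3(BJ)/def2-SVP, in electronic energy in the gas phase, raises the barrier, counted from the separated molecules, by 2.0 kcal/mol. Likewise, going from B3LYP-D3(BJ)/def2-SVP to ωB97X-D/6-311+G(d,p)//B3LYP-D3(BJ)/def2-SVP, in electronic energy in the gas phase, raises the barrier, counted from the separated molecules, by 7.9 kcal/mol.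

What does a surrounding medium do? For acetonitrile, going from the gas phase to a conductor-like polarizable continuum model of acetonitrile at B3LYP-D3(BJ)/def2-SVP, in electronic energy, raises the barrier, counted from the separated molecules, by 1.1 kcal/mol, while going from the gas phase to the SMD (solvation model based on density) continuum model of acetonitrile at B3LYP-D3(BJ)/def2-SVP, in electronic energy, moves the barrier, counted from the separated molecules, by 0.9 kcal/mol, which counts as about the same. For toluene, going from the gas phase to a conductor-like polarizable continuum model of toluene at B3LYP-D3(BJ)/def2-SVP, in electronic energy, moves the barrier, counted from the separated molecules, by 0.6 kcal/mol, which counts as about the same, and going from the gas phase to the SMD (solvation model based on density) continuum model of toluene at B3LYP-D3(BJ)/def2-SVP, in electronic energy, moves the barrier, counted from the separated molecules, by 0.9 kcal/mol, which counts as about the same.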